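Look at Ha-Hb, the one bond of the dihydrogen molecule `[H][H]`: this is the bond that the opening step breaks. Its partner is `C=C=NC=C`, or with labels `C=[C:5]=[N:4][CH:6]=[CH2:3]`. Read that chain of atoms with me. An unlabelled terminal methylene carbon is doubly bonded to C5. C5 is doubly bonded to N4. N4 has a single bond to C6, and C6 is doubly bonded to the terminal methylene carbon C3. So you have two cumulated double bonds on one side of the nitrogen and a vinyl group on the other side.

What does dihydrogen do to this molecule? In step 1 C3-Hb and C5-Ha form and Ha-Hb breaks. Which atoms take part? Name them round the circle: Hb, C3, C6, N4, C5, Ha. At the saddle point the reacting atoms form a ring of six atoms.

What molecule does that give? There are two molecules on the reactant side and one on the product side, `C=C/N=C\C`, with labels `C=[CH:5]/[N:4]=[CH:6]\[CH3:3]`. Set it next to the reactant and read the differences. C3 has become a methyl carbon. C5 now carries one hydrogen. The bonds of the skeleton between these two carbons are drawn differently as well. C3-C6 drops to a single bond. C6-N4 rises to a double bond. C5-N4 drops to a single bond. The double bond from C5 to the unlabelled methylene carbon is drawn double on both sides. You began with a double bond at each of C3 and C5 inside the labelled stretch, and you now have one double bond in its middle.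

How far has each bond come at the saddle point? A word on the measures you are about to use: the bond orders are of Wiberg's kind, in the IAO basis and the charges are IAO charges, at B3LYP-D3(BJ)/def2-SVP on the data set's geometries. For the bond of dihydrogen the calculation finds a bond order of 0.58 for Ha-Hb at the saddle point of step 1, and for the two new bonds to carbon a bond order of 0.30 for C3-Hb and a bond order of 0.33 for C5-Ha. And the skeleton? There you have a bond order of 1.52 for C3-C6, a bond order of 1.36 for C6-N4 and a bond order of 1.61 for C5-N4. And the distances? The optimised structure has lengths of 1.68 Å for C3-Hb and 1.54 Å for C5-Ha and 0.89 Å for Ha-Hb.

Now turn to the second step, and take a caution about labels with you. Labels run through the whole chain; which of several like atoms carries a label into the next step is our convention and no finding.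

Look at `C=[CH:5]/[N:4]=[CH:6]\[CH3:3]` with that in mind. C5 and N4 are neighbours, and Ha is bonded to C5. What changes? In step 2 N4-Ha forms and C5-Ha breaks. You can call this a hydrogen shift between two adjacent atoms. What does it give? It gives `C=[C-]/[NH+]=C\C`, with labels `C=[C-:5]/[NH+:4]=[CH:6]\[CH3:3]`. Read the formal charges off the drawing. N4 bears a hydrogen and a formal positive charge. C5 carries no hydrogen and bears a formal negative charge. The molecule is neutral, with the two formal charges on adjacent atoms. Both double bonds are drawn where the reactant of this step has them.

Where is Ha between its two neighbours at this saddle point? The computed geometry shows lengths of 1.20 Å for N4-Ha and 1.42 Å for C5-Ha at the saddle point of step 2. The bond orders that belong to it are a bond order of 0.50 for N4-Ha and a bond order of 0.36 for C5-Ha. One bond that the drawings leave double on both sides deserves a look too, and for it you find a bond order of 1.60 for C6-N4.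

What has changed from one end of the chain to the other? From the first structure to the last, by the labels: C3-Hb and N4-Ha are there at the end and were not at the start; Ha-Hb was there at the start and is not at the end; C5-Ha forms and breaks again on the way.

So much for the structures. How high does each saddle point lie, and where does each product lie?

At B3LYP-D3/TZVP in the gas phase, all energies are electronic energies, without zero-point or thermal corrections; a barrier counts from the side before its step, each molecule optimised on its own. Bond orders and charges are ours, at B3LYP-D3(BJ)/def2-SVP on the RGD1 data set's geometries; the energies, at B3LYP-D3/TZVP, are the set's own; it tied each saddle point to its reaction by a trained classifier and reports no path followed from any of them at a DFT level. Each step is an entry of its own in the data set; we have joined them: one entry's product is the next entry's reactant, and its energies in the two entries agree within 0.05 kcal/mol. Whether a molecule would take this road, the numbers do not say. The profile in kcal/mol, heights counted from the starting molecules: step 1, a barrier of 26.3 to a saddle point at 26.3, product at -39.6; step 2, a barrier of 80.1 to a saddle point at 40.5, product at 6.0.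

How is one of these heights made? Take the second step: the product of step 1 lies 39.6 kcal/mol below the starting molecules; step 2's barrier is 80.1 kcal/mol; so its saddle point lies 40.5 kcal/mol above the starting molecules. Where is the top of this road? The highest point of this chain is the saddle point of step 2, 40.5 kcal/mol above the starting molecules. And what is the largest rise? The largest rise from a point of this chain to a later saddle point is 80.1 kcal/mol, from the product of step 1 to the saddle point of step 2. Where does this road finish? This chain ends 6.0 kcal/mol above the starting molecules. Put yourself on the product of the opening step and look both ways: from the product of step 1 the way back is lower than the way on: 65.9 kcal/mol back over step 1's saddle point, 80.1 kcal/mol on over step 2's. Which step, then, has the largest barrier? Step 2 has the largest barrier, 80.1 kcal/mol, which is also the largest rise to any later saddle point: judged by electronic energy, it is the slowest step of this chain.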